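`[Pd+:5]([c:3]1cccn2c1nc(c2-c1nc(ncc1)NC)-c1ccc(cc1)F)(<-[P:1](C)(C(C)(C)C)C(C)(C)C)<-[OH:4][B-:2]1(OCCO1)[c:6]1ccc(cc1)F>>[Pd:5]([c:6]1ccc(F)cc1)(<-[P:1](C(C)(C)C)(C(C)(C)C)C)(<-[OH:4][B:2]1OCCO1)[c:3]1cccn2c(-c3ccnc(n3)NC)c(nc21)-c1ccc(F)cc1` I begin at the methylamino group on the pyrimidine ring. That ring sits on the five-membered half of a fused bicycle, beside a fluorophenyl group. I cross the fusion into the six-membered half and reach C3, bonded to Pd5. The metal carries a formal plus. Pd5 carries di-tert-butylmethylphosphine through P1. O4 carries a hydrogen and links Pd5 to B2, which has the formal minus. B2 sits in a five-membered ring with its ring oxygens, and it holds a fluorophenyl group through C6. At the start C6 is bound to B2 and already reaches the fourth site on Pd5. What happens here is a transmetalation from boron to palladium. C6 leaves B2 for Pd5. Behind the energies and structures stands a neural network potential, OrbMol v2.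

The forecaster, seeing only the drawing, noted the positive charge on palladium, the negative charge on boron, and the tight ring of palladium, oxygen, boron and carbon already in place. It reasoned that the electron-rich boron was primed to release its aryl group to the electrophilic metal, the ring sliding from a loose contact into a true sigma bond while boron relaxed into a neutral ester. It judged the barrier modest, since no ligand had to leave, yet it kept some cost for rotating the ring, stretching the strong bond to boron and placing the new aryl group opposite the strongly donating phosphine. The tert-butyl groups added some crowding, it thought, and the methyl group on phosphorus relieved part of that. It called the step clearly downhill, with separated charges neutralised and a firm bond from metal to carbon replacing a weak contact, set against a weakened oxygen donor and lingering strain between the aryl groups. From that early, exothermic character it placed the forming bond already fairly short at the transition state and the breaking bond moderately stretched.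

What does the climb cost? Barriers count from the first minimum, in gas-phase electronic energy, save where noted. The path passes a saddle point 10.6 kcal/mol above the start in electronic energy. The path was followed from a single starting conformer. I also write down 9.7 kcal/mol as the free energy of activation at 298 K (low modes after Grimme). Now the end point. Counted from the start, the final form is 1.5 kcal/mol lower in electronic energy. In free energy at 298 K, end minus start is -2.3 kcal/mol. The final form faces a barrier of 12.1 kcal/mol in electronic energy for the way back.

Now the bonds. I follow C6 first. Pd5-C6 is 2.33 Å in the first minimum, 2.14 Å at the transition state and 2.04 Å in the second minimum. C6-B2 moves from 1.64 Å in the first minimum to 2.01 Å at the transition state. Then I turn to the boron side. B2-O4 passes from 1.56 Å through 1.46 Å in the transition state to 1.39 Å. The total of the angles between the oxygens at B2 reads 342° at the transition state, against 325° in the first minimum and 360° in the second minimum. I check the oxygen on the metal. Pd5-O4 passes from 2.13 Å in the first minimum to 2.17 Å at the transition state. Then I look around Pd5. The angle C3-Pd5-C6 goes from 102° in the first minimum to 88° in the transition state and to 83° in the second minimum. At the saddle point the four atoms on Pd5 pair off, C6 across from P1 and O4 across from C3. The potential stands in for ωB97M-V/def2-TZVPD.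

Now I hold the forecast against all this. I take the climb first. On the barrier in electronic energy the forecaster said 9.0 kcal/mol, which is 1.6 kcal/mol too low. Then the end point. On end minus start in electronic energy the forecaster said -16.0 kcal/mol, which is 14.5 kcal/mol too low. Then the saddle point, bond by bond. For the forming bond at the transition state the forecast stood at 2.20 Å, 0.06 Å too long. For the breaking bond at the transition state the forecast came to 1.90 Å, 0.11 Å too short. I stop here, with this step alone in hand. Only this step of the cycle was calculated.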